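The forecaster had the two drawn structures, the list of bonds that change, the level of theory and the medium. It had no energy, no length and no bond order. The reactant `C[C:7]1=[N:2][CH:5]=[C:9](O)[CH2:6]1` is a ring of five atoms. In it C7 carries a methyl group and is joined to N2 by a double bond, N2 is joined to C5 by a single bond, C5 and C9 share a double bond, C9 carries a hydroxyl group, and the methylene carbon C6 links C9 back to C7. The product `[CH2:6]=[C:9](O)[CH:5]=[N+:2]=[C-:7]C` is an open chain, drawn with a formal negative charge on C7 and a formal positive charge on N2. With labels the step reads `C[C:7]1=[N:2][CH:5]=[C:9](O)[CH2:6]1>>C[C-:7]=[N+:2]=[CH:5][C:9](O)=[CH2:6]`. One bond breaks, C6-C7, and the ring opens there. As drawn, C6-C9 rises to a double bond, C9-C5 drops to a single bond, and C5-N2 rises to a double bond.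

The forecaster reasoned that a carbon-carbon single bond of a cyclic imine is traded for a charge-separated open chain. It thought that such an opening should cost a great deal of energy, and that the reverse closure should need only a small climb of its own. The barrier of the opening was therefore expected to lie just above the reaction energy. The forecaster inferred that the saddle point would be pulled toward the open chain. It pictured a C6-C7 distance beyond a normal single bond, guessed within the range it thought usual for electrocyclic saddle points.

The geometry comes first. The optimised reactant has C6-C7 measuring 1.52 Å at the reactant end of the path, and the saddle point shows C6-C7 measuring 2.47 Å at the transition state. On this distance, the forecast of 2.20 Å for C6-C7 was 0.27 Å too short.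

How far have the other bonds of the ring come at that point? A convention is needed here: the bond orders are of Wiberg's kind, in the IAO basis and the charges are IAO charges, at B3LYP-D3(BJ)/def2-SVP. The breaking bond keeps a C6-C7 bond order of 0.29 at the transition state, and C6-C7 stands at 76% of its change in bond order. Around the five reacting atoms the calculation finds a C7-N2 bond order of 1.93, a C6-C9 bond order of 1.50 and a C9-C5 bond order of 1.26. The remaining link of the ring shows a C5-N2 bond order of 1.39. The charges at the two ends of the breaking bond can be followed as well. The methyl-bearing end is C7 with a charge of 0.16 e at the reactant end of the path and then C7 with a charge of 0.07 e at the transition state. The methylene end is C6 with a charge of -0.30 e at the reactant end of the path and then C6 with a charge of -0.39 e at the transition state. Along the whole route the path has a single stage. As to the position of the saddle point, the blind forecast that the transition state would be late holds: this is a late transition state.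

The energies remain, and their convention is this: unless something else is named, an energy here is an electronic energy at ωB97M-V/def2-TZVP on geometries from B3LYP-D3(BJ)/def2-SVP in the gas phase, and a barrier is counted from the minimum at the reactant end of the path. The opening has a reaction energy in electronic energy between the minima at the two ends of the path at ωB97M-V/def2-TZVP//B3LYP-D3(BJ)/def2-SVP in the gas phase that comes to 49.7 kcal/mol. The climb to the saddle point comes out as a barrier of 59.1 kcal/mol in electronic energy above the minimum at the reactant end of the path at ωB97M-V/def2-TZVP//B3LYP-D3(BJ)/def2-SVP in the gas phase. The blind forecast of 48.0 kcal/mol for the barrier in electronic energy above the minimum at the reactant end of the path at ωB97M-V/def2-TZVP//B3LYP-D3(BJ)/def2-SVP in the gas phase was 11.1 kcal/mol too low.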